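Let us begin at the whiteboard with what sits around the reacting atoms in the drawn step, `COc1c(O)cc([C@H]2Oc3cc(O)cc(O)c3C[C@H]2OC(=O)c2cc(O)c(O)c(O)c2)[c:3]c1OC[CH:9]=[CH2:4]>>COc1c(O)cc([C@H]2Oc3cc(O)cc(O)c3C[C@H]2OC(=O)c2cc(O)c(O)c(O)c2)[c:3]2c1OC[C@@H:9]2[CH2:4]`. On the left, C3 is an aromatic ring carbon that carries no hydrogen. One neighbour of C3 bears the allyloxy group, and the other neighbour bears an oxygen-containing six-membered ring with an ester group on it. In the allyl group, C9 is the inner alkene carbon, joined to the methylene next to the ether oxygen, and C4 is the terminal methylene. The reaction is a five-membered ring closure by an aryl radical onto an allyl group.

What must change? One bond forms, C9-C3, and the new ring takes in the ether oxygen and the methylene beside it. C4-C9 turns into a single bond, and on the right C4 is a methylene end carrying the unpaired electron. Nothing breaks as drawn.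

So we ask two things about the transition state. How far apart are C9 and C3 there? And what has become of the alkene bond? For the alkene in the reactant we have C4-C9 measuring 1.32 Å at the path's reactant end. The saddle point shows a C9-C3 separation of 2.31 Å in the transition structure and C4-C9 at 1.35 Å in the transition state. On the right-hand side of the step we read C9-C3 at 1.53 Å at the product end of the path and C4-C9 at 1.49 Å at the product end.

Now we turn to energies, and we take as our convention the setting: gas-phase electronic energy, with barriers counted from the path's first minimum. The source of the energies and geometries is OrbMol v2 (a neural network potential). How high is the climb? It comes out as a 4.6 kcal/mol barrier. And where does the step finish? For the step as a whole, the calculation gives a -30.6 kcal/mol reaction energy between the two end minima. The path was traced from a single initial conformer. The potential mimics ωB97M-V/def2-TZVPD.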